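`C[N+:4](=[CH2:5])[N-:6]C(=O)c1ccccc1.CO[C:9]#[CH:2]>>CO[C:9]1=[CH:2][N:6](C(=O)c2ccccc2)[N:4](C)[CH2:5]1`

`C[N+:4](=[CH2:5])[N-:6]C(=O)c1ccccc1.C[C:9]#[CH:2]>>C[N:4]1[CH2:5][C:9](C)=[CH:2][N:6]1C(=O)c1ccccc1`

The pair shown is made of two reactions of a single class: each time, from left to right as drawn, a 1,3-dipolar cycloaddition of an azomethine imine to an alkyne.

Both reactions start from the same azomethine imine, `[CH2:5]=[N+:4](C)[N-:6]C(=O)c1ccccc1`. In it the methylene carbon C5 is double-bonded to N4, which bears a methyl group and a formal positive charge; N4 is bonded to N6, which bears a benzoyl group and a formal negative charge. The other molecule on the left-hand side is a terminal alkyne with the triple bond C9-C2 and a hydrogen on C2: `[CH:2]#[C:9]OC` in the methoxy member and `[CH:2]#[C:9]C` in the methyl member. The right-hand side of each reaction is a single molecule with a five-membered ring: `CO[C:9]1=[CH:2][N:6](C(=O)c2ccccc2)[N:4](C)[CH2:5]1` in the methoxy member and `C[C:9]1=[CH:2][N:6](C(=O)c2ccccc2)[N:4](C)[CH2:5]1` in the methyl member. The ring runs through C9, C2, N6, N4 and C5. Two bonds are new on the right-hand side: C5-C9 and N6-C2. C5-N4, double on the left, is a single bond on the right, and C9-C2, triple on the left, is a double bond on the right. No bond between labelled atoms is gone altogether, and the formal charges on N4 and N6 are absent from the right-hand side. The one group that is changed stands on C9, an atom whose bonds change: a methoxy group, attached through its oxygen, in the methoxy member, and a methyl group, attached through its carbon, in the methyl member. On the left-hand side C9 is the end of the triple bond; on the right-hand side it is the ring carbon that carries the new bond C5-C9 and the double bond to C2.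

The structures of reactants and products were optimised once, at B3LYP-D3(BJ)/def2-SVP, and their harmonic frequencies come from that level too; the reaction energies compared come from the single level B3LYP-D3(BJ)/def2-SVP, for the gas phase; lower means further towards the negative; at 1.0 kcal/mol or less apart, two reaction energies are too close to call; one definition serves both members: right-hand side less left-hand side, taken between the separate, relaxed molecules of the two sides; free energy is meant at 298.15 K, with each molecule as an ideal gas at 1 atm; two molecules end as one in both reactions: translation and rotation are given up for vibration, a loss of entropy that the free energy counts and the electronic energy does not.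

The methoxy member's reaction energy in electronic energy amounts to -68.4 kcal/mol, the methyl member's to -60.2 kcal/mol; the two differ by 8.2 kcal/mol, with the methoxy member the lower.

In free energy the methoxy member shows a reaction energy of -50.4 kcal/mol, the methyl member one of -43.5 kcal/mol: the methoxy member is lower in reaction energy by 6.9 kcal/mol.

On paper, the methyl member's reaction forwards and the methoxy member's backwards add up to an exchange, whose energy is the methyl member's reaction energy less the methoxy member's.

On going from electronic energy to free energy the reaction energy of the methoxy member shifts by +18.0 kcal/mol, the one of the methyl member by +16.7 kcal/mol; the difference between the two changes by 1.3 kcal/mol, from +8.2 kcal/mol to +6.9 kcal/mol.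

Within the class (263 counted pairs from 257 reactions), by size, reaction energies shift by 18.0 kcal/mol in the median and differences change by 0.5 kcal/mol; eight in ten differences change by no more than 1.0 kcal/mol; a lower member is named in electronic energy in 197 pairs; in free energy that member stays lower in 194, gives way in none, and the call is too close in 3; this pair is one of the pairs counted for the class.

In the case of one more pair from this class, the difference in free energy can be put equal to the one in electronic energy, a rule that is off by 1.0 kcal/mol or less eight times out of ten; in 194 of the 197 ranked pairs the lower member stays the same; one reaction energy alone shifts by 18.0 kcal/mol in the median, at least double the 0.5 kcal/mol of a difference; whether the harmonic treatment is right in itself, these counts do not say.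

For this pair the rule is off by 1.3 kcal/mol, a miss outside the 1.0 kcal/mol that covers eight pairs in ten; the methoxy member stays the lower member, in electronic energy and in free energy.

How often such an estimate holds was counted on some computed cases of the class; for further cases it may hold less often.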